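Look at the two bonds that have to break in `N#CC[C:1]1(CC#N)[CH2:7][C:3](=O)[CH2:8]1>>N#CC[C:1](CC#N)=[CH2:8].O=[C:3]=[CH2:7]`: C7-C1 and C8-C3. Read the left side with me. The reactant `N#CC[C:1]1(CC#N)[CH2:7][C:3](=O)[CH2:8]1` is a four-membered ring with a ketone in it. Walk round that ring and you meet C1, C7, C3 and C8, then C1 again. C3 is the carbonyl carbon, C7 and C8 are methylene carbons, and C1 carries two cyanomethyl arms. Note that C7-C1 and C8-C3 are opposite sides of the ring and share no atom. Cut them and you are left with two molecules, one holding C3 and C7, the other holding C1 and C8. C1 stays bonded to C8, and C3 stays bonded to C7. On the right of the arrow, C7-C3 rises to a double bond in the ketene `[CH2:7]=[C:3]=O`, and C1-C8 rises to a double bond in the alkene `C=C(CC#N)CC#N`. The oxygen stays on C3, and the two cyano groups are drawn alike on both sides. The alkene keeps both arms.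

As drawn, from left to right, this step is a [2+2] cycloreversion of a cyclobutanone to a ketene and an alkene.

Two conventions, then, for the walk along the path. Unless something else is named, an energy here is an electronic energy at B3LYP-D3(BJ)/def2-SVP in the gas phase and a barrier is counted from the minimum at the reactant end of the path. Bond orders need a word too: the bond orders are of Wiberg's kind, in the IAO basis.

Put your eye on C7-C1 and C8-C3 at the opening of the stretch. At 2% of the stretch of the path in which the bonds change, the electronic energy at B3LYP-D3(BJ)/def2-SVP in the gas phase is 19.8 kcal/mol above the minimum at the reactant end of the path, with C7-C1 at 1.77 Å (bond order 0.87), C8-C3 at 1.53 Å (0.94).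

Where does the transition state lie? The transition state is reached at 58% of the stretch of the path in which the bonds change. And how high does it stand? The climb to it comes out as a barrier of 49.3 kcal/mol in electronic energy above the minimum at the reactant end of the path at B3LYP-D3(BJ)/def2-SVP in the gas phase. Right beside that stands a barrier of 56.6 kcal/mol in electronic energy above the minimum at the reactant end of the path at ωB97M-V/def2-TZVP//B3LYP-D3(BJ)/def2-SVP in the gas phase.

How far have the two breaking bonds changed by then? At the transition state the two breaking bonds stand, on average, at 48% of their change in bond order; under 40% counts as early and over 60% as late, so it is central; the per cent of the stretch measures something else, the place on the way.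

Do C7-C1 and C8-C3 change together or one after the other? Along the path C8-C3 lags behind C7-C1. At which place on the path is each of them half changed? C7-C1 is half changed at 43% of the stretch of the path in which the bonds change, and C8-C3 is half changed at 70% of that stretch. The path runs in one stage.

Now look again at C7-C1 and C8-C3, on the other side of the transition state. At 99% of the stretch of the path in which the bonds change, the electronic energy at B3LYP-D3(BJ)/def2-SVP in the gas phase is 33.1 kcal/mol above the minimum at the reactant end of the path, with C7-C1 at 2.96 Å (bond order 0.02), C8-C3 at 2.39 Å (0.09). The path goes on beyond the point at 99% of that stretch: the energy there is still 12.3 kcal/mol above the minimum at the product end of the path. For the whole step, the calculation gives a reaction energy that comes to 20.8 kcal/mol in electronic energy between the minima at the two ends of the path at B3LYP-D3(BJ)/def2-SVP in the gas phase.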